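`CC(C)(C)[N+:7](=[CH2:9])[O-:3].O=C[CH:4]=[CH2:6]`

Two groups frame this case. In one partner, N7 carries a tert-butyl group and a formal positive charge; it is bonded to O3, which bears a formal negative charge, and joined by a double bond to the methylene carbon C9. In the other partner, C4 carries a formyl group and is joined by a double bond to the methylene end C6. The reaction under discussion is `CC(C)(C)[N+:7](=[CH2:9])[O-:3].O=C[CH:4]=[CH2:6]>>CC(C)(C)[N:7]1[CH2:9][CH2:6][C@@H:4](C=O)[O:3]1`. As drawn, from left to right, this step is a 1,3-dipolar cycloaddition of a nitrone to an alkene. C9-C6 and O3-C4 are the new bonds, and they close a ring of the five atoms N7, C9, C6, C4 and O3. C9-N7 drops to a single bond, and C6-C4 drops to a single bond. The transition state treated in this discussion is exo, with the formyl C=O s-cis to the reacting C6-C4 double bond.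

How high is the barrier of this step? And how many numbers can properly be called its barrier, once the kind of energy and the starting point of the count are open to choice? Unless something else is named, an energy here is an electronic energy at ωB97M-V/def2-TZVP on geometries from B3LYP-D3(BJ)/def2-SVP in the gas phase and a barrier is counted from the separated molecules. On that convention the step has a barrier of 8.0 kcal/mol above the separated molecules, in electronic energy at ωB97M-V/def2-TZVP//B3LYP-D3(BJ)/def2-SVP in the gas phase.

The kinds of energy can now be taken in turn. Next comes a barrier of 10.0 kcal/mol above the separated molecules, in electronic energy with zero-point energy at ωB97M-V/def2-TZVP//B3LYP-D3(BJ)/def2-SVP in the gas phase. The enthalpy gives a barrier of 9.3 kcal/mol above the separated molecules, in enthalpy at ωB97M-V/def2-TZVP//B3LYP-D3(BJ)/def2-SVP in the gas phase. The free energy of activation is the difference in Gibbs free energy between the transition state and the chosen starting point, the quantity that enters the rate constant of transition state theory. The harmonic treatment gives a barrier of 22.7 kcal/mol above the separated molecules, in free energy (harmonic, 1 atm) at ωB97M-V/def2-TZVP//B3LYP-D3(BJ)/def2-SVP in the gas phase. The treatment of the low modes brings a barrier of 23.1 kcal/mol above the separated molecules, in free energy (low modes after Grimme, 1 atm) at ωB97M-V/def2-TZVP//B3LYP-D3(BJ)/def2-SVP in the gas phase. A change of standard state gives a barrier of 20.8 kcal/mol above the separated molecules, in free energy (harmonic, 1 M) at ωB97M-V/def2-TZVP//B3LYP-D3(BJ)/def2-SVP in the gas phase, and with both changes the step has a barrier of 21.3 kcal/mol above the separated molecules, in free energy (low modes after Grimme, 1 M) at ωB97M-V/def2-TZVP//B3LYP-D3(BJ)/def2-SVP in the gas phase.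

From where is the count taken? Each barrier up to this point starts from the separated molecules. The alternative zero gives a barrier of 13.9 kcal/mol above the complex of the two partners, in electronic energy at ωB97M-V/def2-TZVP//B3LYP-D3(BJ)/def2-SVP in the gas phase. The corresponding free-energy figure is a barrier of 16.2 kcal/mol above the complex of the two partners, in free energy (harmonic, 1 atm) at ωB97M-V/def2-TZVP//B3LYP-D3(BJ)/def2-SVP in the gas phase. The distance between the two zeros can also be stated directly: counted from the complex of the two partners the barrier in electronic energy at B3LYP-D3(BJ)/def2-SVP in the gas phase is 8.4 kcal/mol higher than counted from the separated molecules. One caution: in a basis of this size each partner borrows the other's basis functions once the two are close, which lowers the complex and the transition state by a few kcal/mol against the separated molecules (basis-set superposition).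

Where does the step lead? Its product is `CC(C)(C)N1CC[C@@H](C=O)O1`. The step has a reaction energy of -17.5 kcal/mol between the minima at the two ends of the path, in electronic energy at B3LYP-D3(BJ)/def2-SVP in the gas phase. The calculation finds a reaction energy of -24.2 kcal/mol between the minima at the two ends of the path, in electronic energy at ωB97M-V/def2-TZVP//B3LYP-D3(BJ)/def2-SVP in the gas phase.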